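What does the step `FC(F)(c1ccc(N2C(CC[C@H]2C(N(c2onc([c:5]2)C(C)(COC)C)C[CH:7]=[CH2:8])=O)=O)cc1)F>>n1c(C(COC)(C)C)[c:5]2[C@H:7](CN(c2o1)C(=O)[C@H]1N(c2ccc(C(F)(F)F)cc2)C(=O)CC1)[CH2:8]` look like at its transition state, and how high is its barrier?

C5 is a ring carbon of the isoxazole. One neighbour in the ring bears the quaternary carbon with its two methyl groups and its methoxymethyl arm, and the other bears the amide nitrogen. That nitrogen also carries the allyl group, with C7 as the inner carbon and C8 as the terminal methylene. Its carbonyl group is attached to a lactam ring bearing the trifluoromethylphenyl group. The unpaired electron stands on C5 in the reactant and on C8 in the product. C7-C5 forms, and C8-C7 falls to a single bond.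

What happens here is a closure of a five-membered ring by an aryl radical onto an allyl group.

The forecaster reasoned that an aryl-type radical should be very reactive. It expected the swap of a carbon-carbon pi bond for a strong new bond to make the step strongly exothermic. The forecaster argued that the splayed outer bonds of a five-membered ring should make the fused bicycle costly to close. The tether would also have to bend the alkene toward the radical orbital, and the forecaster thought that the conjugated amide nitrogen should resist the twist. Lost rotational freedom in the allyl chain should add to the free energy barrier. The forecaster expected these features to raise the barrier above that of a benzene-based analogue. It thought that a strongly exothermic step should keep the forming bond long at the saddle point, with the ring constraint pulling it in slightly.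

The computed structure has C7-C5 of length 2.26 Å in the transition state and C8-C7 at 1.35 Å in the transition structure. The forecast of 2.27 Å for C7-C5 is 0.01 Å longer than the calculated value. For comparison, the calculation finds C8-C7 measuring 1.32 Å at the start of the path, C7-C5 at 1.52 Å at the path's end and C8-C7 at 1.49 Å at the end of the path.

Now the energies. A neural network potential named OrbMol v2 supplied both energies and geometries. The zero is the starting minimum, with gas-phase free energy (298 K, 1 atm, low modes treated after Grimme). The step has a barrier of 5.7 kcal/mol. The blind guess of 9.0 kcal/mol for the barrier lies 3.3 kcal/mol over the calculated value. The balance of the step is a reaction energy of -29.3 kcal/mol, between the minima at either end. The barrier is that of a single starting conformer. The potential approximates ωB97M-V/def2-TZVPD.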